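`CC(C)(C)[C:4](/[CH:3]=[C:9](/C)[O:5][C:7](C)=O)=[O:6]`

O6-C7 has to form and O5-C7 has to break. That is the whole sigma change, so I write it down before anything else. I read the reactant `C[C:7](=O)[O:5]/[C:9](C)=[CH:3]\[C:4](=[O:6])C(C)(C)C` and the product `C[C:9](=[O:5])/[CH:3]=[C:4](\[O:6][C:7](C)=O)C(C)(C)C`. C4 carries the tert-butyl group and C9 carries the methyl group. In the reactant, O6 is the carbonyl oxygen on C4, and O5 links C9 to C7. C7 is the carbonyl carbon of the acetyl group, so that group moves from O5 to O6. C4-C3 rises to a double bond and C9-O5 rises to a double bond. O6-C4 drops to a single bond and C3-C9 drops to a single bond.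

I take the saddle point and the minima on both sides as optimised at B3LYP-D3(BJ)/def2-SVP. Three questions are open. How high is the barrier at that level? What do the other levels give on those geometries? How far does each of them stand from the geometry's own number?

Unless something else is named, an energy here is an electronic energy at B3LYP-D3(BJ)/def2-SVP in the gas phase, and a barrier is counted from the reactant at its lowest located minimum. For this acetyl transfer, the calculation finds a 12.1 kcal/mol barrier in electronic energy above the reactant at its lowest located minimum at B3LYP-D3(BJ)/def2-SVP in the gas phase.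

Now the single points, and I commit to one order. I begin with an 11.8 kcal/mol barrier in electronic energy above the reactant at its lowest located minimum at B3LYP/6-31G(d)//B3LYP-D3(BJ)/def2-SVP in the gas phase. Next I write down an 11.8 kcal/mol barrier in electronic energy above the reactant at its lowest located minimum at PBE0-D3(BJ)/def2-SVP//B3LYP-D3(BJ)/def2-SVP in the gas phase. Then I take a 15.9 kcal/mol barrier in electronic energy above the reactant at its lowest located minimum at M06-2X/6-31G(d)//B3LYP-D3(BJ)/def2-SVP in the gas phase. The larger basis set comes next, with a 16.0 kcal/mol barrier in electronic energy above the reactant at its lowest located minimum at M06-2X/def2-TZVP//B3LYP-D3(BJ)/def2-SVP in the gas phase. My list closes with a 13.8 kcal/mol barrier in electronic energy above the reactant at its lowest located minimum at ωB97M-V/def2-TZVP//B3LYP-D3(BJ)/def2-SVP in the gas phase.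

What about the two ends of the step? Both sides are isomers, each with one O-acetyl group. I start from a -0.4 kcal/mol reaction energy in electronic energy between the separate, relaxed molecules of the two sides at B3LYP-D3(BJ)/def2-SVP in the gas phase. Beside it goes a 0.1 kcal/mol reaction energy in electronic energy between the separate, relaxed molecules of the two sides at B3LYP/6-31G(d)//B3LYP-D3(BJ)/def2-SVP in the gas phase. Then I note a -0.2 kcal/mol reaction energy in electronic energy between the separate, relaxed molecules of the two sides at PBE0-D3(BJ)/def2-SVP//B3LYP-D3(BJ)/def2-SVP in the gas phase. After that comes a -0.8 kcal/mol reaction energy in electronic energy between the separate, relaxed molecules of the two sides at M06-2X/6-31G(d)//B3LYP-D3(BJ)/def2-SVP in the gas phase. I add a -0.6 kcal/mol reaction energy in electronic energy between the separate, relaxed molecules of the two sides at M06-2X/def2-TZVP//B3LYP-D3(BJ)/def2-SVP in the gas phase. I finish this pair of ends with a -0.6 kcal/mol reaction energy in electronic energy between the separate, relaxed molecules of the two sides at ωB97M-V/def2-TZVP//B3LYP-D3(BJ)/def2-SVP in the gas phase.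

Back to the saddle point, for the third question. I keep my order. Going from B3LYP-D3(BJ)/def2-SVP to B3LYP/6-31G(d)//B3LYP-D3(BJ)/def2-SVP, in electronic energy in the gas phase, moves the barrier, counted from the reactant at its lowest located minimum, by 0.3 kcal/mol, which counts as about the same. On to the second name: going from B3LYP-D3(BJ)/def2-SVP to PBE0-D3(BJ)/def2-SVP//B3LYP-D3(BJ)/def2-SVP, in electronic energy in the gas phase, moves the barrier, counted from the reactant at its lowest located minimum, by 0.2 kcal/mol, which counts as about the same. Now the third: going from B3LYP-D3(BJ)/def2-SVP to M06-2X/6-31G(d)//B3LYP-D3(BJ)/def2-SVP, in electronic energy in the gas phase, raises the barrier, counted from the reactant at its lowest located minimum, by 3.8 kcal/mol. I move to the fourth: going from B3LYP-D3(BJ)/def2-SVP to M06-2X/def2-TZVP//B3LYP-D3(BJ)/def2-SVP, in electronic energy in the gas phase, raises the barrier, counted from the reactant at its lowest located minimum, by 4.0 kcal/mol. One name remains, and I close with it: going from B3LYP-D3(BJ)/def2-SVP to ωB97M-V/def2-TZVP//B3LYP-D3(BJ)/def2-SVP, in electronic energy in the gas phase, raises the barrier, counted from the reactant at its lowest located minimum, by 1.8 kcal/mol.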